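In `FC(F)(F)[C:3]([CH:7]=[CH2:1])=[CH2:2].O=C1OCC[C:8]1=[CH2:6]>>O=C1OCC[C@@:8]12[CH2:2][C:3](C(F)(F)F)=[CH:7][CH2:1][CH2:6]2` two bonds have to be made, C1-C6 and C2-C8, and no atoms are parted from each other. The molecule carrying C1 and C2 is an open-chain diene of four carbons. C1 and C2 are its two unsubstituted methylene ends, and C7 and C3 are its inner carbons; C7 bears one hydrogen and C3 bears the trifluoromethyl group. The other molecule, the dienophile, is a lactone with a five-membered ring, made up of C8, the carbonyl carbon, the ring oxygen and two methylene carbons. C8 is bonded directly to the carbonyl carbon, and a double bond runs from C8 out of the ring to the methylene end C6. The transition state is endo: the carbonyl group in the dienophile's ring, next to C8, points towards the diene's two inner carbons, C7 and C3. As C1 joins C6 and C2 joins C8, C1-C7, C3-C2 and C6-C8 each drop to a single bond, and C7-C3 rises to a double bond. New in the product is a six-membered carbon ring, which shares C8 with the lactone ring; C8 now bears four carbons.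

Of this reaction's class 32 reactions are computed by us and summarised on a card (the numbers of one class's reactions, counted together); each is, as drawn, a Diels-Alder reaction; without exception they pair itaconic anhydride with a 1-substituted or 2-substituted open-chain diene, or a monosubstituted or 1,1-disubstituted alkene with a 2-substituted one; where a reaction has more than one path, the card counts the one that puts the dienophile's carbonyl group on its double bond endo (under the diene, towards its two inner carbons) and places the carbon that bears it 1,3 to the diene's substituted carbon on the new ring. All energies here are electronic, at ωB97M-V/def2-TZVP//B3LYP-D3(BJ)/def2-SVP in the gas phase, and a barrier is measured from the separated molecules. The card's barriers: median 17.0 kcal/mol; eight in ten from 14.7 kcal/mol to 19.2 kcal/mol. As an estimate for a member left out, the median of the others has a mean absolute error of 1.8 kcal/mol; for 59% of the members it lies within two kcal/mol. Without this reaction in the count the card's median, its estimate, is 16.7 kcal/mol. Computed, this reaction's barrier comes to 17.3 kcal/mol. The range of eight in ten of the card's barriers has this one inside it. Estimate and calculation lie 0.6 kcal/mol apart, the estimate too low; on the mean the card errs by 1.8 kcal/mol, so this miss is the smaller. The card tells the two forming bonds by their length: in each of its reactions the shorter one and the longer one; at the saddle point, the shorter forming bond (C1-C6 here) measures 2.03 Å to 2.13 Å in eight of ten of the card's reactions, 2.09 Å by the card's estimate and 2.14 Å in the calculation; the longer forming bond (C2-C8 here) measures 2.41 Å to 2.57 Å in eight of ten of the card's reactions, 2.48 Å by the card's estimate and 2.47 Å in the calculation.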